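`[Cl:9][C:3][Cl:2].O=C(C[C:8]#[CH:1])C(F)(F)F>>O=C(C[C:8]1=[CH:1][C:3]1([Cl:9])[Cl:2])C(F)(F)F`

`[Cl:9][C:3][Cl:2].FC(F)C[C:8]#[CH:1]>>FC(F)C[C:8]1=[CH:1][C:3]1([Cl:9])[Cl:2]`

The two reactions shown share their class: either one, taken from left to right as drawn, is an addition of a singlet carbene to an alkyne (a cyclopropene forms).

The single change between the two structures is one group: the trifluoroacetyl member carries a trifluoroacetyl group where the difluoromethyl member carries a difluoromethyl group. On the left-hand side of each reaction stand two separate molecules: the carbene, whose carbon C3 carries two chlorines, and a terminal alkyne, with C1 as the end carbon bearing its hydrogen and C8 as the inner carbon of the triple bond. On the right-hand side stands one molecule, with a three-membered ring made of C1, C8 and C3. Two bonds form in both members, C3-C1 and C3-C8. C1-C8 is a triple bond on the left-hand side and a double bond in the ring; one of its three bonds is gone, and no pair of atoms comes apart completely. In both members the changed group stands on a methylene carbon, and that methylene is bonded to C8. That puts the group on none of the reacting atoms and next to none of them: it stands one carbon further off, from the alkyne on the left-hand side and from the ring on the right-hand side.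

The reaction energies compared are electronic ones, from the single level B3LYP-D3(BJ)/def2-SVP; right-hand side less left-hand side, taken between the separate, relaxed molecules of the two sides: that is either member's reaction energy; reaction energies are ranked with their signs, the more negative being the lower, and not ranked at 1.0 kcal/mol or less apart; in the solvent model no structure is relaxed again: reactants and products stand as optimised in the gas phase.

The trifluoroacetyl member has a reaction energy of -73.0 kcal/mol in the gas phase, the difluoromethyl member one of -71.7 kcal/mol; the two differ by 1.3 kcal/mol, with the trifluoroacetyl member the lower.

The trifluoroacetyl member's reaction energy in a conductor-like polarizable continuum model of acetonitrile amounts to -72.8 kcal/mol, the difluoromethyl member's to -71.1 kcal/mol; the trifluoroacetyl member's reaction energy is the lower of the two, by 1.7 kcal/mol.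

The difluoromethyl member's reaction energy less the trifluoroacetyl member's equals the energy of an exchange on paper, in which the difluoromethyl member's reaction runs forwards and the trifluoroacetyl member's backwards.

As the medium changes, the trifluoroacetyl member's reaction energy shifts by +0.2 kcal/mol, the difluoromethyl member's by +0.6 kcal/mol; the difference reads +1.3 kcal/mol in the gas phase and +1.7 kcal/mol in the conductor-like model of acetonitrile and so changes by 0.4 kcal/mol.

In this class, where 177 pairs of 135 reactions are counted, a pair's difference changes by a median of 0.3 kcal/mol, against 0.4 kcal/mol for a reaction energy alone, both as sizes; in eight pairs out of ten the change is 0.7 kcal/mol or less; for the 79 pairs that can be ranked in the gas phase, the ranking in the conductor-like model of acetonitrile is the same in 67, reversed in none and too close to call in 12; that count includes this pair.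

If the pair is a new one of this class, the difference in the gas phase serves as the estimate in the conductor-like model of acetonitrile, to within 0.7 kcal/mol eight times out of ten; of the 79 ranked pairs the ranking survives in 67; the 0.3 kcal/mol of a difference compares with 0.4 kcal/mol for a reaction energy on its own: larger, though not double; agreement between the two settings is counted; the accuracy of the continuum model is a separate matter.

For this pair the rule is off by 0.4 kcal/mol, a miss within the 0.7 kcal/mol that covers eight pairs in ten; the trifluoroacetyl member stays the lower member, in the gas phase and in the conductor-like model of acetonitrile.

How often such an estimate holds was counted on some computed cases of the class; for further cases it may hold less often.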